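Notes to self, starting at the reactant end of the path, where every bond is still as drawn: `C/[N:4]=[N+:6](\C)[N-:8]c1cccc(F)c1.Br[C:5]#[CH:3]>>C[N:4]1[N:6](C)[N:8](c2cccc(F)c2)[CH:3]=[C:5]1Br`.

As drawn, from left to right, this step is a 1,3-dipolar cycloaddition of an azimine to an alkyne.

On the left is the azimine, a chain of three nitrogens, N4, N6 and N8, with N6 in the middle. N4 carries a methyl group and is double-bonded to N6. N6 carries the second methyl group and the formal plus charge. N8 carries the formal minus charge and a fluorophenyl group. The fluorine stands meta to the ring carbon bonded to N8, and both ring carbons next to that attachment carbon carry hydrogen. On the right is the alkyne, with C5 triple-bonded to C3. C5 carries bromine and C3 carries one hydrogen.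

Now the bonds. Two bonds form, each joining an end of the nitrogen chain to an alkyne carbon. N4-C5 is a new bond, linking the methyl-bearing end of the chain to the bromine-bearing carbon. N8-C3 is a new bond, linking the aryl-bearing end of the chain to the hydrogen-bearing carbon. As drawn, nothing breaks outright. N4-N6 drops to a single bond. C5-C3 is a triple bond in the alkyne and a double bond in the product.

The product is drawn with a five-membered ring and no formal charges. Going round it: N4, N6, N8, C3, C5, and back to N4. So the ring holds three nitrogens in a row and two carbons joined by a double bond. Every substituent stays on its atom. N4 keeps its methyl group, N6 keeps its methyl group and N8 keeps the fluorophenyl group. On the carbon side, C5 keeps its bromine and C3 keeps its hydrogen. N4 now has the methyl group, N6 and C5 as neighbours. N8 has the aryl carbon, N6 and C3.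

Between the two ends of the path lies the saddle point, where N4, N6, N8, C3 and C5 form a ring of five atoms.

Counted from the complex of the two partners, the energies are electronic, at B3LYP-D3(BJ)/def2-SVP in the gas phase; how far a bond has come is measured by the share made of its change in Wiberg bond order from end to end of the path. This step's barrier is 17.5 kcal/mol and its reaction energy -47.7 kcal/mol. The saddle point has N4-C5 at 2.11 Å (bond order 0.35) and N8-C3 at 2.22 Å (bond order 0.29). There the two forming bonds have come 30% of their way on the mean; in its class, 158 steps computed alike, the median is 30% and eight of ten lie between 28% and 32%: this step lies inside that span. Halved at the median of their reaction energies, -51.5 kcal/mol, these steps show a median of 29% at the saddle points of the more downhill half and of 30% in the other half: within a point of each other: in this class the two halves do not part; this step is of the less downhill half. Beside two other classes computed alike, from the most downhill on, each with its median reaction energy and the median of how far the bonds have come at its saddle points: this step's class, 158 steps: -51.5 kcal/mol, 30%; a [2+2] cycloaddition of a ketene with a carbonyl compound to a beta-lactone, 342 steps: -30.7 kcal/mol, 34%; a Cope rearrangement, 509 steps: -2.0 kcal/mol, 49%. Eight of ten or more of the steps of this step's class keep within 2 points of its median; allow for as much on a next step of the class.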